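In the labelled reaction `CO[C:8]1=[C:5](OC(C)=O)[CH2:9][O:4][C:3](=O)[CH2:7]1>>CO[C:8]([C:5](OC(C)=O)=[CH2:9])=[CH2:7].O=[C:3]=[O:4]`, the bonds to be broken are C7-C3 and C9-O4, those to be made double are C7-C8, C5-C9 and O4-C3, and C8-C5 has to go from double to single. As drawn, from left to right, this step is a retro-hetero-Diels-Alder loss of carbon dioxide from a 3,6-dihydro-2-pyranone to a diene.

The reactant, `CO[C:8]1=[C:5](OC(C)=O)[CH2:9][O:4][C:3](=O)[CH2:7]1`, is a cyclic ester with a six-membered ring of five carbons and one oxygen. Going round the ring from the carbonyl carbon, C3 carries the carbonyl oxygen outside the ring and is bonded to the ring oxygen O4 and to the methylene carbon C7. C7 is bonded to C8, and C8 is joined by the ring double bond to C5. C5 is bonded to the second methylene carbon, C9, and C9 is bonded to O4, which closes the ring. The two substituents stand on the double bond: C8 bears a methoxy group and C5 an acetoxy group, attached through its oxygen. Each of these two carbons therefore has a methylene carbon as its neighbour in the ring, C7 next to the methoxy-bearing C8 and C9 next to the acetoxy-bearing C5. The methylene carbons carry hydrogens and no other substituent.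

The account of the step can be kept atom by atom. Two bonds break, and no bond forms between atoms that are unbonded in the reactant. C7 parts from C3, and C7-C8 rises to a double bond. C9 parts from O4, and C5-C9 rises to a double bond. C8-C5 drops to a single bond. C3 goes from three neighbours to two, O4 from two neighbours to one, and O4-C3 rises to a double bond. C3 keeps its carbonyl oxygen, and O4 becomes the second oxygen of the small product, carbon dioxide, `O=C=O`. The other four ring carbons stay connected as a chain and make up the diene `CO[C:8]([C:5](OC(C)=O)=[CH2:9])=[CH2:7]`. In that diene, C7 and C9 are the two methylene ends, and the inner carbons C8 and C5 still bear the methoxy and acetoxy groups, which pass through the step unchanged.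

At B3LYP-D3(BJ)/def2-SVP in the gas phase: electronic energies, counted from the minimum at the reactant end of the path; a bond's progress is the share made of its change in Wiberg bond order between the path's two ends. This step's barrier is 31.2 kcal/mol and its reaction energy -7.8 kcal/mol. The saddle point in numbers: C7-C3 1.68 Å (bond order 0.72) and C9-O4 2.17 Å (bond order 0.29). There the two breaking bonds have come 47% of their way on the mean; in its class, 409 steps computed alike, the median is 53% and eight of ten lie between 50% and 56%: this step lies under the lower end of that span. Cut in two at their median reaction energy, -0.4 kcal/mol, these steps stand so: the half with the lower reaction energies has its saddle points at a median of 53%, the other half at 54%: within a point of each other: in this class the two halves do not part; this step is of the half with the lower reaction energies. Three classes computed alike, in the order of their median reaction energies, each with that median and with the median of how far the bonds have come at its saddle points: a 1,3-dipolar cycloaddition of a diazo compound to an alkyne, 233 steps: -44.0 kcal/mol, 27%; a propargyl Claisen-type [3,3]-sigmatropic rearrangement to an allene, 120 steps: -24.9 kcal/mol, 38%; this step's class, 409 steps: -0.4 kcal/mol, 53%. Of every 100 steps of this step's class 0 have the bond in C7-C3's place further along at the saddle point, 100 the one in C9-O4's place, and in 0 the two are level or no call can be made; in this step C9-O4 is the further along. A next step of this step's class has 3 points to allow for around the class's median: eight of ten or more of its steps keep within that.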